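`C[SiH:2](C)[CH2:7]/[CH:5]=[CH:8]/c1ccc(F)cc1>>C[SiH:2](C)[C@@H:8](c1ccc(F)cc1)[CH:5]=[CH2:7]`

`C[SiH:2](C)[CH2:7]/[CH:5]=[CH:8]/c1cccc([N+](=O)[O-])c1>>C[SiH:2](C)[C@H:8](c1cccc([N+](=O)[O-])c1)[CH:5]=[CH2:7]`

Each of the two reactions drawn here, read from left to right, is a 1,3-silyl shift of an allylsilane.

The silicon end stays the same in the 4-fluorophenyl member and the 3-nitrophenyl member: Si2 carries two methyl groups and one hydrogen, and all three stay on silicon from start to finish. Si2 is bonded to C7, a methylene carbon, and C7 is bonded to C5. C5 is joined to C8 by a double bond, drawn trans, and C8 carries an aryl ring. Each starting material is therefore an allylsilane, with a dimethylsilyl group at one end of a three-carbon chain and an aryl ring at the other.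

In both reactions, the Si2-C8 bond forms and the Si2-C7 bond breaks. C5-C8 drops to a single bond, and C7-C5 rises to a double bond.

The one change between the members is the group on C8, which sits directly on an atom that gains a bond. In the 4-fluorophenyl member, the fluorine stands on the ring carbon opposite the one bonded to C8. In the 3-nitrophenyl member, the nitro group stands two ring positions round from that carbon. Both substituents are further off, out on the ring.

Each product has Si2, the aryl ring, one hydrogen and C5 on C8, drawn as a stereocentre. C7 is the methylene end of a terminal alkene.

Which barrier is the lower is said only for gaps over 1.0 kcal/mol; the geometries come from B3LYP-D3(BJ)/def2-SVP for both levels; the kind of energy and the medium stay the same throughout: electronic energy, in the gas phase; either member's barrier starts from the reactant at its lowest located minimum.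

The 4-fluorophenyl member comes to a barrier of 46.6 kcal/mol at M06-2X/def2-TZVP, the 3-nitrophenyl member to one of 45.0 kcal/mol, a gap of 1.6 kcal/mol with the 3-nitrophenyl member as the lower.

At ωB97M-V/def2-TZVP, the 4-fluorophenyl member has a barrier of 48.2 kcal/mol and the 3-nitrophenyl member one of 46.8 kcal/mol; the gap is 1.4 kcal/mol, and the lower barrier is the 3-nitrophenyl member's.

Going from M06-2X/def2-TZVP to ωB97M-V/def2-TZVP, the barrier of the 4-fluorophenyl member moves by +1.6 kcal/mol, that of the 3-nitrophenyl member by +1.8 kcal/mol; the gap, the 3-nitrophenyl member's barrier less the 4-fluorophenyl member's, goes from -1.6 kcal/mol to -1.4 kcal/mol: a move of 0.2 kcal/mol.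

Over 245 counted pairs, made of 186 reactions of this class, 1.4 kcal/mol is the median size of a barrier's move and 0.2 kcal/mol that of a gap's; eight of ten gaps move by 0.6 kcal/mol or less; counted over the 153 pairs whose gap is called at M06-2X/def2-TZVP: the same order at ωB97M-V/def2-TZVP in 140, the other order in none, too close to call in 13; this pair is one of those counted.

If a further pair of this class is in question, the estimate of the gap at ωB97M-V/def2-TZVP is the gap at M06-2X/def2-TZVP, to within 0.6 kcal/mol in eight cases of ten; a barrier by itself moves by 1.4 kcal/mol in the median, at least twice as far as a gap (0.2 kcal/mol); what is counted is what the change of level does to a pair's gap, not the error of either level.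

This pair's own move of the gap, 0.2 kcal/mol, lies within the 0.6 kcal/mol that covers eight cases of ten; and the order stands: the lower barrier is the 3-nitrophenyl member's at M06-2X/def2-TZVP and at ωB97M-V/def2-TZVP.

How often such an estimate holds was counted on some computed cases of the class; for further cases it may hold less often.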